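In `C[Si](C)(C)[C:6](C)=[N+:5]=[N-:2].Br[C:7]#[CH:8]>>C[Si](C)(C)[C@:6]1(C)[N:5]=[N:2][CH:8]=[C:7]1Br`, the bonds to be made are C6-C7 and N2-C8, and the bonds to be cut back in order are C6-N5 and C7-C8. The step drawn here, read from left to right, is a 1,3-dipolar cycloaddition of a diazo compound to an alkyne.

The diazo compound is `C[C:6](=[N+:5]=[N-:2])[Si](C)(C)C`. Its chain of three atoms runs C6, N5, N2: C6 is double-bonded to N5, N5 carries the formal positive charge, and the end atom N2 carries the formal negative charge. C6 bears a methyl group and a trimethylsilyl group, and it has no hydrogen. The alkyne is `[CH:8]#[C:7]Br`, a two-carbon molecule with a triple bond between C7 and C8. C7 bears the bromine and C8 bears a hydrogen.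

The pairing of the ends is read from the drawing: C6, the carbon end of the diazo chain, bonds to the bromine-bearing C7, and N2, the nitrogen end, bonds to the hydrogen-bearing C8. C6-N5 drops to a single bond, and C7-C8 drops to a double bond. The link between N5 and N2 is drawn as a double bond on both sides of the arrow, and the two formal charges are gone from the drawing. The silicon and bromine stay on the atoms that carried them. At the saddle point, the reacting atoms C6, N5, N2, C8 and C7 form a ring of five atoms.

The product `C[C@@:6]1([Si](C)(C)C)[N:5]=[N:2][CH:8]=[C:7]1Br` is a neutral ring of five atoms, closed by the new bonds C6-C7 and N2-C8. C6 is now a stereocentre with four single bonds, and the ring holds a carbon-carbon double bond that carries the bromine at one end and the hydrogen at the other.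

Gas phase, electronic energies, barriers from the separated molecules; the geometries come from B3LYP-D3(BJ)/def2-SVP. The barrier of this step: 8.5 kcal/mol at B3LYP-D3(BJ)/def2-SVP; 13.2 kcal/mol at ωB97M-V/def2-TZVP; the move, +4.7 kcal/mol. That move has a median of +3.7 kcal/mol in its class (226 steps computed alike) and runs from +2.8 kcal/mol to +6.4 kcal/mol in eight of ten: this step lies inside that span. The barrier at B3LYP-D3(BJ)/def2-SVP with the class's median added came within 2.7 kcal/mol of the barrier at ωB97M-V/def2-TZVP in eight of ten or more of these steps: allow for as much on a next step of the class. This step's own sum, 12.2 kcal/mol, misses its barrier at ωB97M-V/def2-TZVP by 1.0 kcal/mol: within the allowance.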